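In the reaction `CC(C)(C)O[C@:2]1(C)[CH2:1][O:4][C:6]1=O>>CC(C)(C)O[C:2](C)=[C:6]=O.[CH2:1]=[O:4]`, C2 carries a tert-butoxy group and a methyl group, C1 is a methylene carbon bonded to O4, and C6 is a carbonyl carbon bonded to O4 and to C2. The drawn reactant has a four-membered ring. In `C[C:2](=[C:6]=O)OC(C)(C)C`, C2 still bears both of its groups and is doubly bonded to C6, which keeps its carbonyl oxygen; `[CH2:1]=[O:4]` is what remains of C1 and O4. The bonds C2-C1 and O4-C6 break. C2-C6 gains double-bond character and C1-O4 rises to a double bond. No hydrogen moves, and every species as drawn is neutral. As drawn, from left to right, this step is a [2+2] cycloreversion of a beta-lactone to a ketene and a carbonyl compound.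

How high is the saddle point that links the ring to the two fragments? Is that height one number, or does it move with the kind of energy, with the level of theory and with the medium? Unless the sentence names something else, read every energy as electronic energy at ωB97M-V/def2-TZVP on geometries from B3LYP-D3(BJ)/def2-SVP in the gas phase and every barrier as measured from the reactant at its lowest located minimum. Counted this way, the calculation finds a barrier of 61.8 kcal/mol at ωB97M-V/def2-TZVP//B3LYP-D3(BJ)/def2-SVP in the gas phase, in electronic energy, above the reactant at its lowest located minimum. Zero-point energy is the first correction and leads to a barrier of 58.4 kcal/mol at ωB97M-V/def2-TZVP//B3LYP-D3(BJ)/def2-SVP in the gas phase, in electronic energy with zero-point energy, above the reactant at its lowest located minimum. Thermal terms enter next, and the enthalpy scale shows a barrier of 58.9 kcal/mol at ωB97M-V/def2-TZVP//B3LYP-D3(BJ)/def2-SVP in the gas phase, in enthalpy, above the reactant at its lowest located minimum. The harmonic free energy then gives a barrier of 58.0 kcal/mol at ωB97M-V/def2-TZVP//B3LYP-D3(BJ)/def2-SVP in the gas phase, in free energy (harmonic, 1 atm), above the reactant at its lowest located minimum. The treatment of low modes after Grimme gives each vibration an entropy between that of a harmonic oscillator and that of a free rotor, closer to the rotor the softer the vibration, while zero-point energy and enthalpy stay harmonic. With this treatment the step shows a barrier of 58.0 kcal/mol at ωB97M-V/def2-TZVP//B3LYP-D3(BJ)/def2-SVP in the gas phase, in free energy (low modes after Grimme, 1 atm), above the reactant at its lowest located minimum. The standard state is the remaining choice, and there the step shows a barrier of 58.0 kcal/mol at ωB97M-V/def2-TZVP//B3LYP-D3(BJ)/def2-SVP in the gas phase, in free energy (low modes after Grimme, 1 M), above the reactant at its lowest located minimum.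

Now the geometries stay as they are and the level of theory changes. Level after level on the same structures (the saddle point and the minima on both sides, from B3LYP-D3(BJ)/def2-SVP), the barrier in electronic energy above the reactant at its lowest located minimum in the gas phase reads 55.9 kcal/mol at B3LYP-D3(BJ)/def2-SVP, 56.0 kcal/mol at B3LYP/6-31G(d), 66.3 kcal/mol at ωB97X-D/def2-SVP, 63.2 kcal/mol at ωB97X-D/def2-TZVP and 61.8 kcal/mol at ωB97M-V/def2-TZVP. Each level can also be held against the level of the geometries. In electronic energy in the gas phase, the change from B3LYP-D3(BJ)/def2-SVP to B3LYP/6-31G(d)//B3LYP-D3(BJ)/def2-SVP moves the barrier, counted from the reactant at its lowest located minimum, by 0.1 kcal/mol: the two values count as about the same. In the same comparison, in electronic energy in the gas phase, the change from B3LYP-D3(BJ)/def2-SVP to ωB97X-D/def2-SVP//B3LYP-D3(BJ)/def2-SVP raises the barrier, counted from the reactant at its lowest located minimum, by 10.4 kcal/mol, and in electronic energy in the gas phase, the change from B3LYP-D3(BJ)/def2-SVP to ωB97X-D/def2-TZVP//B3LYP-D3(BJ)/def2-SVP raises the barrier, counted from the reactant at its lowest located minimum, by 7.3 kcal/mol.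

The medium comes at the end of the series. At B3LYP-D3(BJ)/def2-SVP, in electronic energy, a conductor-like polarizable continuum model of acetonitrile in place of the gas phase moves the barrier, counted from the reactant at its lowest located minimum, by 0.8 kcal/mol: the two values count as about the same, and at B3LYP-D3(BJ)/def2-SVP, in electronic energy, the SMD (solvation model based on density) continuum model of acetonitrile in place of the gas phase raises the barrier, counted from the reactant at its lowest located minimum, by 1.6 kcal/mol. For a second solvent, at B3LYP-D3(BJ)/def2-SVP, in electronic energy, a conductor-like polarizable continuum model of toluene in place of the gas phase moves the barrier, counted from the reactant at its lowest located minimum, by 0.5 kcal/mol: the two values count as about the same, and at B3LYP-D3(BJ)/def2-SVP, in electronic energy, the SMD (solvation model based on density) continuum model of toluene in place of the gas phase raises the barrier, counted from the reactant at its lowest located minimum, by 1.2 kcal/mol.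

Where does the step lead? The path ends with a reaction energy of 36.8 kcal/mol at B3LYP-D3(BJ)/def2-SVP in the gas phase, in electronic energy, between the minima at the two ends of the path. The step has a reaction energy of 39.8 kcal/mol at ωB97M-V/def2-TZVP//B3LYP-D3(BJ)/def2-SVP in the gas phase, in electronic energy, between the minima at the two ends of the path.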